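`O=[N+]([O-])c1cccc([C:9]#[N+:8][N-:5][CH:1]=[CH2:3])c1`

The bonds to be made and changed at C9, N8, N5, C1 and C3 can be read straight off the labelled reaction: `O=[N+]([O-])c1cccc([C:9]#[N+:8][N-:5][CH:1]=[CH2:3])c1>>O=[N+]([O-])c1cccc([C:9]2=[N:8][N:5]=[CH:1][CH2:3]2)c1`. The step drawn here, read from left to right, is a 1,5-electrocyclisation of an N-vinyl nitrile imine.

As a chemist planning this on a bench sheet, I look for the new connection. C9-C3 forms, joining the nitrile carbon to the terminal carbon of the vinyl group. That is the one new bond, and nothing in the drawing breaks outright. The other changes are changes of bond order. C9-N8 is drawn as a triple bond on the left and as a double bond on the right. C1-C3 drops to a single bond. N5-C1 rises to a double bond.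

The starting material is an open chain that runs C9, N8, N5, C1, C3. C9 carries the aromatic ring and has no hydrogen. N8 carries a formal positive charge, and N5 carries a formal negative charge and no hydrogen. C1 bears one hydrogen and C3 bears two, and the vinyl group has no other substituent. The aromatic ring has a nitro group at the meta position relative to C9. That ring and its nitro group are drawn the same on both sides of the arrow.

The product is a five-membered ring with two adjacent nitrogens. C3 is now a ring methylene between C1 and C9, C9 still holds the aromatic ring, and the ring atoms bear no formal charge.

Geometries from B3LYP-D3(BJ)/def2-SVP; on them electronic energies in the gas phase, barriers from the reactant at its lowest located minimum. -1.4 kcal/mol: by so much this step's barrier moves from B3LYP-D3(BJ)/def2-SVP, 17.7 kcal/mol, to B3LYP-D3(BJ)/def2-TZVP, 16.3 kcal/mol. That move has a median of -1.2 kcal/mol in its class (100 steps computed alike) and runs from -1.5 kcal/mol to -0.8 kcal/mol in eight of ten: this step lies inside that span. The barrier at B3LYP-D3(BJ)/def2-SVP with the class's median added came within 0.4 kcal/mol of the barrier at B3LYP-D3(BJ)/def2-TZVP in eight of ten or more of these steps: allow for as much on a next step of the class. On this step itself 17.7 kcal/mol with the median added gives 16.5 kcal/mol, 0.2 kcal/mol from the 16.3 kcal/mol at B3LYP-D3(BJ)/def2-TZVP: within that allowance; with nothing added the two barriers lie 1.4 kcal/mol apart; this step is itself among the 100 steps counted.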